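Note to self, structures first: `COCCC[N:5]1C[C@H]2[C@@H](C1)[C@@H]2NC(c1nc(C(C)C)n2ccccc21)=O.[CH3:3][Br:7]>>COCCC[N@+:5]1([CH3:3])C[C@@H]2[C@H](C1)[C@H]2NC(=O)c1nc(C(C)C)n2ccccc12.[Br-:7]`. N5 is a ring nitrogen with two methylene neighbours and a methoxypropyl chain, three carbon groups in all and no hydrogen on it. The two methylene groups each sit on a three-membered carbon ring, whose remaining carbon holds the amide. C3 is a plain methyl carbon, three hydrogens plus Br7. Between the two sides, N5-C3 forms and C3-Br7 breaks; in the product N5 holds four carbon groups and a formal positive charge, and Br7 is a bromide anion.

In kind, the step is a halide displacement at carbon by a tertiary amine.

Open questions: how high is the saddle point, and what does "the barrier" even mean here? Which number belongs to which kind of energy, and what happens when the zero moves?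

Convention for everything below: gas-phase electronic energy is meant, counted from the isolated molecules, if nothing else is said. The neural network potential OrbMol v2 gave the geometries and energies.

The step has a barrier of 19.4 kcal/mol above the separated molecules, in electronic energy. A single starting conformer lies behind the barrier.

The next kind of energy available here is free energy, with low modes treated after Grimme. That treatment counts each vibration as something between an oscillator and a free rotor, and the softer the vibration, the closer to the rotor. The step now carries a barrier of 32.0 kcal/mol above the separate molecules, in free energy (298 K and 1 atm, low modes treated after Grimme). The barrier counted from the separated molecules climbs by 12.6 kcal/mol as free energy takes the place of electronic energy.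

Now the zero. Two partners offer two choices: the molecules apart, or the pair in contact as a minimum of its own. What does the second choice do to the number? The same saddle point carries a barrier of 22.5 kcal/mol above the complex of the two partners, in electronic energy. The electronic barrier is 3.1 kcal/mol higher from the complex of both partners than from the separate molecules. The free-energy counterpart is a barrier of 25.6 kcal/mol above the two partners' complex, in free energy. The potential was built to copy ωB97M-V in def2-TZVPD.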